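Follow the step `C/[C:6]([N:4]=[N+:3]=[N-:2])=[N:8]\c1ccc(-c2ccc(Br)cc2)cc1>>C[c:6]1[n:4][n:3][n:2][n:8]1-c1ccc(-c2ccc(Br)cc2)cc1` along its path, and state where its transition state lies and how high its barrier is.

The one bond that has to be made is N8-N2, and no bond has to be broken. Three other bonds keep their atoms and change in order; by bond order is meant the Wiberg bond order in the IAO basis. In the calculation the order of C6-N4 goes up, and the orders of N8-C6 and N3-N2 go down.

In the reactant, C6 carries the methyl group and the chain of N4, N3 and N2, and is double-bonded to N8. N3 bears the formal positive charge and N2, the free end of the chain, the formal negative charge. N8 carries the biphenyl group with its bromine atom. N8 and N2 are linked in the reactant only through C6, N4 and N3. Joining N2 to N8 closes a ring through these three atoms. The product holds a five-membered ring of one carbon and four nitrogen atoms, and it has no formal charges; the methyl group stands on the ring carbon and the biphenyl group on a ring nitrogen.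

As drawn, from left to right, this step is an azide-tetrazole ring closure.

For the energies that come, note that barriers are counted from the minimum at the reactant end of the path; unless something else is named they are given in electronic energy, in the gas phase, at B3LYP-D3(BJ)/def2-SVP.

Where does the transition state lie? The transition state comes at 33% of the stretch of the path in which the bonds change. Judged by how far the bond changes have come, the transition state is early. The atoms to look at there are N8 and N2. At 33% of the stretch of the path in which the bonds change the electronic energy at B3LYP-D3(BJ)/def2-SVP in the gas phase is 14.2 kcal/mol above the minimum at the reactant end of the path, with N8-N2 at 2.16 Å (bond order 0.33).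

How high is the barrier? The calculation finds a 14.2 kcal/mol barrier in electronic energy above the minimum at the reactant end of the path at B3LYP-D3(BJ)/def2-SVP in the gas phase, set beside a 14.9 kcal/mol barrier in electronic energy above the minimum at the reactant end of the path at ωB97M-V/def2-TZVP//B3LYP-D3(BJ)/def2-SVP in the gas phase.

How many stages does the path have? The path has a single stage.

At what point has N8-N2 come halfway through its change? N8-N2 reaches half of its change at 59% of the stretch of the path in which the bonds change.

Then look again at N8-N2. At 100% of the stretch of the path in which the bonds change the electronic energy at B3LYP-D3(BJ)/def2-SVP in the gas phase is 6.1 kcal/mol below the minimum at the reactant end of the path, with N8-N2 at 1.42 Å (bond order 1.12).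

The point at 100% of that stretch is not the path's end: its energy stands 5.5 kcal/mol above the minimum at the product end of the path. The step as a whole has a reaction energy of -11.6 kcal/mol in electronic energy between the minima at the two ends of the path at B3LYP-D3(BJ)/def2-SVP in the gas phase.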